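`o1[cH:8][cH:7][cH:1][cH:2]1.CO/[CH:9]=[CH:5]/C#N`

Two bonds have to be made: C8-C9 forms and C2-C5 forms. No bond breaks outright. Within the furan `o1[cH:8][cH:7][cH:1][cH:2]1`, C8-C7 drops to a single bond, C1-C2 drops to a single bond, and C7-C1 rises to a double bond. In the alkene `CO/[CH:9]=[CH:5]/C#N`, which carries a methoxy group on C9 and a cyano group on C5, C9-C5 drops to a single bond. The result is the oxygen-bridged bicycle `CO[C@@H]1[C@@H](C#N)[C@@H]2C=C[C@H]1O2`.

What shape does the saddle point take? The reacting atoms C8, C7, C1, C2, C5 and C9 form a ring of six atoms there, and the approach is exo. The saddle point and the minima on both sides were optimised at B3LYP-D3(BJ)/def2-SVP in the gas phase; every other level named below is a single point on those structures.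

How high is the barrier at the level of the geometries? A convention comes in here: energies are given in electronic energy at B3LYP-D3(BJ)/def2-SVP in the gas phase, unless something else is named, and a barrier is counted from the separated molecules. The saddle point then stands for a 25.7 kcal/mol barrier in electronic energy above the separated molecules at B3LYP-D3(BJ)/def2-SVP in the gas phase. For the balance between the two sides the calculation finds a reaction energy in electronic energy between the separate, relaxed molecules of the two sides at B3LYP-D3(BJ)/def2-SVP in the gas phase that comes to -1.0 kcal/mol.

What do the other basis sets give with the same exchange-correlation recipe? One single point yields a 24.1 kcal/mol barrier in electronic energy above the separated molecules at B3LYP-D3(BJ)/6-31G(d)//B3LYP-D3(BJ)/def2-SVP in the gas phase; going from B3LYP-D3(BJ)/def2-SVP to B3LYP-D3(BJ)/6-31G(d)//B3LYP-D3(BJ)/def2-SVP, in electronic energy in the gas phase, lowers the barrier, counted from the separated molecules, by 1.6 kcal/mol. The triple-zeta single point yields a 29.1 kcal/mol barrier in electronic energy above the separated molecules at B3LYP-D3(BJ)/def2-TZVP//B3LYP-D3(BJ)/def2-SVP in the gas phase. Against the starting level, going from B3LYP-D3(BJ)/def2-SVP to B3LYP-D3(BJ)/def2-TZVP//B3LYP-D3(BJ)/def2-SVP, in electronic energy in the gas phase, raises the barrier, counted from the separated molecules, by 3.4 kcal/mol.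

What comes of the two levels that begin with another name? Going from B3LYP-D3(BJ)/def2-SVP to PBE0-D3(BJ)/def2-SVP//B3LYP-D3(BJ)/def2-SVP, in electronic energy in the gas phase, lowers the barrier, counted from the separated molecules, by 4.0 kcal/mol. With the second of them, going from B3LYP-D3(BJ)/def2-SVP to PBE0-D3(BJ)/def2-TZVP//B3LYP-D3(BJ)/def2-SVP, in electronic energy in the gas phase, lowers the barrier, counted from the separated molecules, by 1.5 kcal/mol.

One level remains, and what does it say of the barrier? Its single point comes out as a 26.1 kcal/mol barrier in electronic energy above the separated molecules at M06-2X/6-311+G(d,p)//B3LYP-D3(BJ)/def2-SVP in the gas phase. As for the difference, going from B3LYP-D3(BJ)/def2-SVP to M06-2X/6-311+G(d,p)//B3LYP-D3(BJ)/def2-SVP, in electronic energy in the gas phase, moves the barrier, counted from the separated molecules, by 0.4 kcal/mol, which counts as about the same.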